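`C[C:6](=[O:5])[C:7](c1cccnc1)=[C:4]=[O:1].CO[C:10]#[CH:3]>>CO[c:10]1[o:5][c:6](C)[c:7](-c2cccnc2)[c:4](=[O:1])[cH:3]1`

`C[C:6](=[O:5])[C:7](C(F)(F)F)=[C:4]=[O:1].CO[C:10]#[CH:3]>>CO[c:10]1[o:5][c:6](C)[c:7](C(F)(F)F)[c:4](=[O:1])[cH:3]1`

The pair shown is made of two reactions of a single class: from left to right as drawn, a [4+2] cycloaddition of an alpha-oxoketene with an alkyne to a 4H-pyran-4-one each time.

The single change between the two reactions is the group on C7: a 3-pyridyl ring in the 3-pyridyl member, a trifluoromethyl group in the trifluoromethyl member. Two molecules stand on the left-hand side of each reaction. One is an alpha-oxoketene, in which C7 is double-bonded to C4, C4 is double-bonded to O1, and C7 is singly bonded to C6, a carbonyl carbon double-bonded to O5. The other is an alkyne with a triple bond between C10 and C3, a methoxy group on C10 and a hydrogen on C3. One molecule stands on the right-hand side: a six-membered ring of O5, C6, C7, C4, C3 and C10, with O1 as the carbonyl oxygen on C4. The right-hand side has two new bonds, O5-C10 and C4-C3, and these close the ring. No connection between two atoms is gone. C6-C7 rises to a double bond. O5-C6 drops to a single bond. C7-C4 drops to a single bond. C10-C3, a triple bond on the left-hand side, is a double bond on the right-hand side. On the left-hand side the changed group stands on C7 as a substituent of the ketene carbon; on the right-hand side it stands on C7 as a substituent of a ring atom between C6 and C4. On each side it sits directly on an atom whose bonds change, next to C4, the atom that takes the new bond to C3.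

Lower means more negative or less positive, and a lower member is named only where the two differ by more than 1.0 kcal/mol; the same structures, those optimised at B3LYP-D3(BJ)/def2-SVP, are used at both levels; for both members the reaction energy is taken between the separate, relaxed molecules of the two sides, right-hand side less left-hand side; neither the kind of energy nor the medium changes: each number is an electronic reaction energy in the gas phase. At B3LYP-D3(BJ)/def2-SVP, -76.9 kcal/mol is computed as the reaction energy of the 3-pyridyl member, -73.4 kcal/mol as that of the trifluoromethyl member, so that the 3-pyridyl member lies 3.5 kcal/mol lower. At B3LYP-D3(BJ)/def2-TZVP the 3-pyridyl member shows a reaction energy of -69.2 kcal/mol, the trifluoromethyl member one of -65.6 kcal/mol; the difference comes to 3.6 kcal/mol, and the lower value belongs to the 3-pyridyl member. The difference, the trifluoromethyl member's reaction energy less the 3-pyridyl member's, is itself a reaction energy: that of a formal exchange, the trifluoromethyl member's reaction run forwards and the 3-pyridyl member's run backwards. The step from B3LYP-D3(BJ)/def2-SVP to B3LYP-D3(BJ)/def2-TZVP changes the reaction energy of the 3-pyridyl member by +7.7 kcal/mol and that of the trifluoromethyl member by +7.8 kcal/mol; the difference was +3.5 kcal/mol and becomes +3.6 kcal/mol: a change of 0.1 kcal/mol. The count for this class covers 333 pairs built from 229 reactions: 0.3 kcal/mol is the median size of a difference's change, 7.8 kcal/mol that of a reaction energy's shift; in eight pairs out of ten the change is 0.7 kcal/mol or less; a lower member can be named at B3LYP-D3(BJ)/def2-SVP in 217 pairs: at B3LYP-D3(BJ)/def2-TZVP the same member is lower in 210, the other in none, and the call is too close in 7; that count includes this pair. If the pair is a new one of this class, estimate the difference at B3LYP-D3(BJ)/def2-TZVP by the one at B3LYP-D3(BJ)/def2-SVP; eight times out of ten the two lie within 0.7 kcal/mol; in 210 of the 217 ranked pairs the lower member stays the same; for a single reaction energy the median shift is 7.8 kcal/mol, two times the difference's 0.3 kcal/mol or more; the counts compare one setting with the other and give no verdict on either level. Held against that rule, this pair's difference changes by 0.1 kcal/mol, within the rule's 0.7 kcal/mol; at B3LYP-D3(BJ)/def2-SVP as at B3LYP-D3(BJ)/def2-TZVP, the lower reaction energy belongs to the 3-pyridyl member.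

How often such an estimate holds was counted on some computed cases of the class; for further cases it may hold less often.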